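Both paths start from the same two molecules and end in the same kind of ring. One partner is `[CH:3]#[N+:1][S-:5]`, a chain of three heavy atoms: C3 carries one hydrogen and is triply bonded to N1, N1 has the positive formal charge, and S5 at the other end has the negative one. The other partner is the alkene `C[C:6](C)=[CH:4]c1ccco1`. Its C4 carries one hydrogen and a furan ring, and its C6 carries two methyl groups. The two ends of the chain, C3 and S5, take up the new bonds, and the two alkene carbons, C4 and C6, receive them. Two new bonds form on each path. Each product is a five-membered ring with sulfur and nitrogen next to each other. In both products C3-N1 is drawn double and C4-C6 is drawn single.

What separates the paths, then? The pairing of the ends. One way joins S5 to the carbon with the two methyl groups: `[CH:3]#[N+:1][S-:5].C[C:6](C)=[CH:4]c1ccco1>>C[C:6]1(C)[S:5][N:1]=[CH:3][C@H:4]1c1ccco1`. Here C3-C4 forms and S5-C6 forms, giving `C[C:6]1(C)[S:5][N:1]=[CH:3][C@H:4]1c1ccco1`, and this is the methyl-bearing carbon at sulfur path. The other way joins C3 to that same carbon: `[CH:3]#[N+:1][S-:5].C[C:6](C)=[CH:4]c1ccco1>>C[C:6]1(C)[CH:3]=[N:1][S:5][C@H:4]1c1ccco1`. Here C3-C6 forms and S5-C4 forms, giving `CC1(C)C=NS[C@H]1c1ccco1`, and this is the methyl-bearing carbon at carbon path. Three questions are open: how far have the new bonds come at each transition state, how high is each barrier, and in what do the two transition states differ?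

How far have the new bonds come where sulfur meets the methyl-bearing carbon? On this path one bond goes to the carbon with the furan ring and the other to the carbon with the methyl groups. By bond order is meant the Wiberg bond order in the IAO basis, by charge the IAO charge, at B3LYP-D3(BJ)/def2-SVP. With that measure in hand, C3-C4 has made 31% of its change in bond order at the transition state of the methyl-bearing carbon at sulfur path, and S5-C6 has made 27% of its change in bond order.

And with the pairing swapped? Now C3 joins the carbon with the two methyl groups, and S5 joins the carbon with the furan ring. C3-C6 has made 33% of its change in bond order at the transition state of the methyl-bearing carbon at carbon path, and S5-C4 has made 18% of its change in bond order. Which of these two bonds has come further? C3-C6 is further along than S5-C4 at the transition state of the methyl-bearing carbon at carbon path. Where do the two transition states stand on the way from the separated molecules to the ring? The transition state is early in both paths.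

How high is each barrier? Energies are given in electronic energy at ωB97M-V/def2-TZVP//B3LYP-D3(BJ)/def2-SVP in the gas phase, unless something else is named, and a barrier is counted from the separated molecules. On that footing, the barrier in electronic energy above the separated molecules at ωB97M-V/def2-TZVP//B3LYP-D3(BJ)/def2-SVP in the gas phase on the methyl-bearing carbon at carbon path, 12.3 kcal/mol, and that on the methyl-bearing carbon at sulfur path, 11.6 kcal/mol, are about the same.

How wide is the gap between the two? The barrier in electronic energy above the separated molecules at ωB97M-V/def2-TZVP//B3LYP-D3(BJ)/def2-SVP in the gas phase of the methyl-bearing carbon at sulfur path and that of the methyl-bearing carbon at carbon path lie 0.7 kcal/mol apart, which counts as about the same. Can one path be named on this gap? The methyl-bearing carbon at sulfur path and the methyl-bearing carbon at carbon path lie too close to name a winner.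

What of the products, set against the same two starting molecules? The reaction energy in electronic energy between the separate, relaxed molecules of the two sides at ωB97M-V/def2-TZVP//B3LYP-D3(BJ)/def2-SVP in the gas phase on the methyl-bearing carbon at carbon path, -50.1 kcal/mol, and that on the methyl-bearing carbon at sulfur path, -50.5 kcal/mol, are about the same.

Where do the two transition states differ in charge? Four atoms take up the new bonds, the same four on both paths. Start with the carbon end of the chain. The charge on C3 at the transition state of the methyl-bearing carbon at carbon path, -0.05 e, and that at the transition state of the methyl-bearing carbon at sulfur path, -0.03 e, are about the same. The sulfur end comes next. The charge on S5 at the transition state of the methyl-bearing carbon at carbon path, -0.04 e, is more negative than that at the transition state of the methyl-bearing carbon at sulfur path, -0.01 e. Then the alkene carbons, which change partners across the fork. They carry -0.15 e on C4 at the transition state of the methyl-bearing carbon at carbon path and 0.02 e on C6. Across the fork, the same two carbons carry -0.19 e on C4 at the transition state of the methyl-bearing carbon at sulfur path and 0.07 e on C6.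

And the two barriers at the level of the geometry? The barrier in electronic energy above the separated molecules at B3LYP-D3(BJ)/def2-SVP in the gas phase on the methyl-bearing carbon at sulfur path, 7.6 kcal/mol, is higher than that on the methyl-bearing carbon at carbon path, 5.9 kcal/mol.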